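Notes to self on what a barrier number means, using `[CH:3]#[N+:9][CH2-:8].C[C:4]1=[CH:2]C1>>C[C@@:4]12C[C@@H:2]1[CH2:8][N:9]=[CH:3]2`. Start with the drawing. In `[CH:3]#[N+:9][CH2-:8]` the nitrogen N9 sits between a methine carbon C3 and a methylene carbon C8 that carries the formal negative charge, while N9 carries the positive one. In `C[C:4]1=[CH:2]C1` the ring double bond C4-C2 has a methyl group on C4 and only a hydrogen on C2; the remaining ring atom is a methylene. Two new bonds are needed: C3-C4 forms and C8-C2 forms. The reacting atoms then make a ring of five atoms, and the small carbon ring of the alkene partner stays in `C[C@]12C=NC[C@H]1C2`.

The forecaster reasoned that this dipole is very reactive and should need only slight bending to reach the saddle point. It reasoned that the ring alkene would distort at almost no cost, so the climb should be low. The methyl group on C4 was expected to matter only slightly on balance. The forecaster expected a strongly negative reaction energy, since two sigma bonds would replace pi bonding and the ring alkene would relax on becoming a cyclopropane.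

Convention before any number: barriers are counted from the separated molecules; unless something else is named they are given in electronic energy, in the gas phase, at ωB97M-V/def2-TZVP//B3LYP-D3(BJ)/def2-SVP. For the saddle point the calculation gives a barrier of 4.8 kcal/mol in electronic energy above the separated molecules at ωB97M-V/def2-TZVP//B3LYP-D3(BJ)/def2-SVP in the gas phase. On the height: the blind forecast of 4.0 kcal/mol for the barrier in electronic energy above the separated molecules at ωB97M-V/def2-TZVP//B3LYP-D3(BJ)/def2-SVP in the gas phase came out 0.8 kcal/mol too low, which counts as a hit. On the energy of the whole step: the blind forecast of -86.0 kcal/mol for the reaction energy in electronic energy between the separate, relaxed molecules of the two sides at ωB97M-V/def2-TZVP//B3LYP-D3(BJ)/def2-SVP in the gas phase came out 14.4 kcal/mol too high.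

Now the kind of energy, same saddle point throughout. According to the calculation, going from electronic energy to electronic energy with zero-point energy raises the barrier by 1.3 kcal/mol. Next, going from electronic energy to enthalpy moves the barrier by 0.6 kcal/mol, which counts as about the same. With the free energy the calculation gives a barrier of 17.7 kcal/mol in free energy (harmonic, 1 atm) above the separated molecules at ωB97M-V/def2-TZVP//B3LYP-D3(BJ)/def2-SVP in the gas phase. Treating the low modes differently, going from electronic energy to free energy (low modes after Grimme, 1 atm) raises the barrier by 12.9 kcal/mol. The standard state of a free energy for dissolved species is a fixed concentration of one mole per litre for every species, in place of a fixed gas pressure. With that state the calculation gives a barrier of 15.8 kcal/mol in free energy (harmonic, 1 M) above the separated molecules at ωB97M-V/def2-TZVP//B3LYP-D3(BJ)/def2-SVP in the gas phase.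

Then the question of where the climb starts. Here the calculation gives a barrier of 8.1 kcal/mol in electronic energy above the complex of the two partners at ωB97M-V/def2-TZVP//B3LYP-D3(BJ)/def2-SVP in the gas phase. Beside it the calculation gives a barrier of 11.6 kcal/mol in free energy (harmonic, 1 atm) above the complex of the two partners at ωB97M-V/def2-TZVP//B3LYP-D3(BJ)/def2-SVP in the gas phase. As for the distance between the two starting points, counted from the complex of the two partners the barrier in electronic energy at B3LYP-D3(BJ)/def2-SVP in the gas phase is 4.4 kcal/mol higher than counted from the separated molecules. The depth of the complex is no sharp number here: in a double-zeta basis close partners borrow each other's basis functions, and that lowers both the complex and the transition state by a few kcal/mol against the separated molecules.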